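How far along its path does the saddle point of the step drawn here lie, and how does that place go with the reaction energy and with the other steps of its class?

The reactant is `C[C@:6]1([CH:2]=O)[CH:1]=[CH:7][CH:9]=[C:3]1c1ccc(Cl)cc1`. Its ring carbon C6 is saturated and carries a methyl group and a formyl group, whose carbon is C2. Bonded to C6 in the ring are C1, which bears one hydrogen, and C3, which carries a para-chlorophenyl group. The product is `C[C:6]1=[CH:1][CH:7]=[CH:9][C@@:3]1(c1ccc(Cl)cc1)[CH:2]=O`. There C3 is the saturated ring carbon, with the para-chlorophenyl group and the formyl group on it, while C6 keeps its methyl group and stands in a double bond to C1.

As drawn, from left to right, this step is a [1,5]-sigmatropic shift of an acyl group around a cyclopentadiene ring.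

Each of the two molecules holds a five-membered ring of carbon atoms. Going round it, the atoms run C6, C1, C7, C9, C3 and back to C6. The reactant has its double bonds between C1 and C7 and between C9 and C3; the product has them between C6 and C1 and between C7 and C9. The two structures are isomers. One carbon-carbon bond forms and one breaks. C2-C3 forms and C2-C6 breaks, so the formyl group passes from C6 to its ring neighbour C3. The two ring carbons that exchange the formyl group stay joined by a single bond in both structures. Four ring bonds change their order. C6-C1 rises to a double bond. C9-C7 rises to a double bond. C3-C9 drops to a single bond. C7-C1 drops to a single bond. Read round the ring, the pattern of double and single bonds moves along by one position, and the saturated carbon moves from C6 to C3. The group in motion has a hydrogen and a double-bonded oxygen on C2. The atom it leaves bears the methyl group, and the atom it reaches bears the para-chlorophenyl group. C1, C7 and C9 each bear one hydrogen. C6 is drawn as a stereocentre in the reactant, and C3 is drawn as one in the product.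

Energies are electronic, at B3LYP-D3(BJ)/def2-SVP in the gas phase, counted from the minimum at the reactant end of the path; how far a bond has come means the share made of its change in Wiberg bond order between the path's two ends. The barrier comes to 17.0 kcal/mol, the reaction energy to +4.9 kcal/mol. At the saddle point C2-C3 measures 1.90 Å (bond order 0.43) and C2-C6 measures 1.93 Å (bond order 0.40). On the mean the two forming and breaking bonds have come 53% of their way at the saddle point; the 97 steps of its class computed alike show a median of 50%, eight of ten between 48% and 52%: this step lies at the upper edge of that span, within a point of its end. Of these steps the half with a reaction energy of -1.7 kcal/mol or under has its saddle points at a median of 49%, the other half at 50%: within a point of each other: in this class the two halves do not part; this step is of the half with the higher reaction energies. Taken class by class, 116 classes computed alike: the classes' saddle points lie at a median of 27% in the third with the most downhill median reaction energies (-107.7 kcal/mol to -31.9 kcal/mol), 40% in the middle third, 51% in the third at the uphill end (-6.0 kcal/mol to +37.8 kcal/mol); this step's class, at -1.7 kcal/mol, belongs to the last third; for related steps textbooks know this direction, the more downhill the earlier the saddle point, as the Hammond postulate. In this step's class the bonds have come within 2 points of the class's median in eight of ten or more of the steps: so much to allow for on a next step of the class.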